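Exam question: how does the step `[CH:7]#[N+:5][S-:4].CC[C:9](C(C)(C)C)=[O:3]>>CC[C@@:9]1(C(C)(C)C)[CH:7]=[N:5][S:4][O:3]1` proceed, and what does it cost?

The carbonyl carbon C9 carries an ethyl group and a tert-butyl group, and its double bond goes to O3. In the other molecule, C7 bears one hydrogen and a triple bond to N5, and N5 is bonded to S4, with a positive formal charge on N5 and a negative one on S4. Of these two molecules, partner A is `[CH:7]#[N+:5][S-:4]`, which bears S4, N5 and C7, and partner B is `CC[C:9](=[O:3])C(C)(C)C`, which bears O3 and C9. Two bonds form, C7-C9 and S4-O3, so a ring closes through C9, C7, N5, S4 and O3. C9-O3 drops to a single bond, and C7-N5 is drawn double in the product. The product is `CC[C@@]1(C(C)(C)C)C=NSO1`. As drawn, from left to right, this step is a 1,3-dipolar cycloaddition of a nitrile sulfide to a carbonyl group. This way round is computed here as a rival to the other one; whether partners of these two kinds take it in an experiment is not said here.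

How far have the two new bonds come at the saddle point? By bond order is meant the Wiberg bond order in the IAO basis, by charge the IAO charge, at B3LYP-D3(BJ)/def2-SVP. The optimised structure has lengths of 1.97 Å for C7-C9 and 2.49 Å for S4-O3 at the transition state. The closed ring has C7-C9 measuring 1.53 Å at the product end of the path and S4-O3 measuring 1.72 Å. In bond order, the bond order of S4-O3 at the transition state, 0.26, is smaller than that of C7-C9, 0.44. C7-C9 has covered 45% of the way to its product bond order at the transition state, and S4-O3 has covered 30% of the way to its product bond order. The two forming bonds have made 38% of their change in bond order on average, and the transition state is early. Along the whole route, along the path the bonds change in one stage.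

Which partner gives electrons? Across the orbitals, the gap from the HOMO of partner A to the LUMO of partner B at B3LYP-D3(BJ)/def2-SVP, 5.9 eV, and the gap from the HOMO of partner B to the LUMO of partner A at B3LYP-D3(BJ)/def2-SVP, 6.0 eV, are about the same. In the charges, partner A has given up 0.19 e of charge at the transition state, and partner B has taken up 0.19 e of charge at the transition state.

How high is the barrier? For the energies, what follows is free energy (harmonic, 1 atm) at PBE0-D3(BJ)/def2-TZVP on geometries from B3LYP-D3(BJ)/def2-SVP in the gas phase wherever nothing else is named, with each barrier counted from the complex of the two partners. The calculation gives a 25.2 kcal/mol barrier in free energy (harmonic, 1 atm) above the complex of the two partners at PBE0-D3(BJ)/def2-TZVP//B3LYP-D3(BJ)/def2-SVP in the gas phase.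

What does it cost to bend each partner into shape? Here, the electronic distortion energy of partner B at B3LYP-D3(BJ)/def2-SVP in the gas phase, 14.6 kcal/mol, is smaller than that of partner A, 20.2 kcal/mol. The 20.2 kcal/mol of electronic energy to distort partner A, the 14.6 kcal/mol of electronic energy to distort partner B and the electronic interaction energy of -19.0 kcal/mol between them add up to the barrier of 15.8 kcal/mol in electronic energy above the separated molecules at B3LYP-D3(BJ)/def2-SVP in the gas phase.

Where does the step end? The path closes with a reaction energy in free energy (harmonic, 1 atm) between the minima at the two ends of the path at PBE0-D3(BJ)/def2-TZVP//B3LYP-D3(BJ)/def2-SVP in the gas phase that comes to -12.7 kcal/mol.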